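What has to be made and broken in `[H]/N=[C:4](/[CH:1]=[C:7](\C)C(=C)C)[CH2:2][NH2:8]>>[NH:8]=[CH2:2].C=C(C)[CH:7](C)[CH:1]=[C:4]=N`, and what barrier does the calculation give for this step?

C7-H8 has to be made, and N8-H8 and C2-C4 have to be broken. This step is classed by the bonds that change in it: a carbon-hydrogen bond forms, a carbon-carbon bond breaks, a hydrogen-nitrogen bond breaks, a carbon-carbon single bond becomes a double bond, a carbon-nitrogen single bond becomes a double bond and a carbon-carbon double bond becomes a single bond; the other members are steps that start from one molecule, taken from two public data sets and computed anew, that share this pattern. The sorting looks at the changing bonds and at which of them share an atom, at nothing beyond in the molecule; the members hold up to 10 non-hydrogen atoms.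

Take the reactant atom by atom. It is a single open-chain molecule. C4 is an imine carbon: a double bond joins it to a nitrogen that bears one hydrogen. The two other neighbours of C4 are C2 and C1. C2 is a methylene carbon and carries N8, the nitrogen of a primary amine, with H8 as one of the two hydrogens on N8. C1 bears one hydrogen and stands in a double bond to C7. C7 bears a methyl group and an isopropenyl group.

N8 and C7 stand at the two ends of a chain of five heavy atoms: N8, C2, C4, C1, C7. H8 leaves N8 and ends on C7. At the saddle point the reacting atoms form a ring of six atoms, these five and H8. One molecule gives two, with C2 in the one and C4 in the other. C2-N8 and C4-C1 each rise to a double bond, and C7-C1 drops to a single bond.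

One product is methanimine, with the new double bond between C2 and N8, two hydrogens on C2 and one on N8. The other is a ketenimine: C4 now bears two double bonds, one to C1 and one to its nitrogen, and C7 is a saturated carbon bearing the former H8, the methyl group, the isopropenyl group and C1.

Both barriers are electronic energies in the gas phase, counted from the minimum at the reactant end of the path, on geometries from B3LYP-D3(BJ)/def2-SVP. This step's barrier reads 62.9 kcal/mol at M06-2X/def2-TZVP and 65.1 kcal/mol at ωB97M-V/def2-TZVP, a move by +2.2 kcal/mol. Over 62 steps of the class, computed alike, that change has a median of +1.4 kcal/mol; its middle eight tenths run from -0.2 kcal/mol to +2.1 kcal/mol: this step lies over the upper end of that span. A median move of +1.4 kcal/mol is less than the scatter around it: the allowance counts for more than the median; the barrier at ωB97M-V/def2-TZVP of a next step computed alike is estimated by its barrier at M06-2X/def2-TZVP with the class's median added, give or take 1.6 kcal/mol: in the class itself that held for eight of ten or more of the steps. This step's own barriers, 62.9 kcal/mol at M06-2X/def2-TZVP and 65.1 kcal/mol at ωB97M-V/def2-TZVP, differ by 2.2 kcal/mol; the class's median added gives a sum of 64.3 kcal/mol, 0.8 kcal/mol away: within the allowance; that allowance is the span's longer side from the median: a step can lie beyond the end nearer the median and within the allowance. This step is one of the 62 steps counted.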